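`Fc1cccc([C:3]2=[CH:7][CH:9]=[CH:8][C@@H:5]2[SiH3:6])c1>>Fc1cccc([C@@:3]2([SiH3:6])[CH:7]=[CH:9][CH:8]=[CH:5]2)c1`

`F[C:3]1=[CH:7][CH:9]=[CH:8][C@H:5]1[SiH3:6]>>F[C@:3]1([SiH3:6])[CH:7]=[CH:9][CH:8]=[CH:5]1`

The two reactions drawn here belong to one class: read from left to right, each is a [1,5]-sigmatropic shift of a silyl group around a cyclopentadiene ring.

The 3-fluorophenyl member and the fluoro member share one frame: a cyclopentadiene ring, five carbons with two double bonds, and a silyl group on its one saturated ring carbon. That carbon is C5, and besides the silicon Si6 it carries a hydrogen. Bonded to it stands C3, the ring carbon that bears the varied group and is drawn with a double bond to C7. The ring's second double bond is C9-C8, and C8 is joined to C5. In the step as drawn, the Si6-C5 bond breaks and the new Si6-C3 bond forms, so the silyl group ends on the neighbouring ring carbon. The double bonds shift with it: C3-C7 drops to a single bond, C9-C8 drops to a single bond, C7-C9 rises to a double bond, and C5-C8 rises to a double bond. In the 3-fluorophenyl member the group on C3 is the 3-fluorophenyl ring; in the fluoro member it is a fluorine atom. In both, the changed group sits directly on C3, an atom that gains a bond. Each product is again a cyclopentadiene, now with C3 saturated and carrying both the silyl group and the varied group, while C5 keeps its hydrogen.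

No lower barrier is named where the two lie within 1.0 kcal/mol; electronic energy and the gas phase apply to every barrier here; the energies at both levels rest on the geometries optimised at B3LYP-D3(BJ)/def2-SVP; a barrier means, for both members, the height above the reactant at its lowest located minimum.

At B3LYP/def2-SVP the barrier is 17.7 kcal/mol for the 3-fluorophenyl member and 20.2 kcal/mol for the fluoro member; the 3-fluorophenyl member's is the lower by 2.5 kcal/mol.

At B3LYP-D3(BJ)/def2-SVP, the 3-fluorophenyl member has a barrier of 17.1 kcal/mol and the fluoro member one of 19.8 kcal/mol; between the two lies a gap of 2.7 kcal/mol, the 3-fluorophenyl member being the lower.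

The change from B3LYP/def2-SVP to B3LYP-D3(BJ)/def2-SVP moves the 3-fluorophenyl member's barrier by -0.6 kcal/mol and the fluoro member's by -0.4 kcal/mol; with its sign, as the fluoro member's barrier less the 3-fluorophenyl member's, the gap reads +2.5 kcal/mol and then +2.7 kcal/mol: a move of 0.2 kcal/mol.

With 132 pairs of 107 reactions of this class counted, barriers move by 0.8 kcal/mol in the median, gaps by 0.4 kcal/mol, each taken without its sign; in eight of ten pairs the gap moves by 0.6 kcal/mol at most; counted over the 102 pairs whose gap is called at B3LYP/def2-SVP: the same order at B3LYP-D3(BJ)/def2-SVP in 94, the other order in none, too close to call in 8; this pair is one of those counted.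

Where a further pair of the class comes in, the gap at B3LYP/def2-SVP stands for the gap at B3LYP-D3(BJ)/def2-SVP, give or take 0.6 kcal/mol in eight cases of ten; against a gap's 0.4 kcal/mol, a barrier's own median move is 0.8 kcal/mol: twice as much or more; these numbers leave aside how near either level comes to the truth.

This pair's own move of the gap, 0.2 kcal/mol, lies within the 0.6 kcal/mol that covers eight cases of ten; and the order stands: the lower barrier is the 3-fluorophenyl member's at B3LYP/def2-SVP and at B3LYP-D3(BJ)/def2-SVP.

How often such an estimate holds was counted on some computed cases of the class; for further cases it may hold less often.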